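`FC(F)(F)C[C@:7]1([F:6])[N:9]=[N:4]1`

Let us start at the board with C7. It carries F6, and next to it stands a methylene carbon that leads on to a trifluoromethyl group. C7 also belongs to a three-membered ring with N9 and N4, and those two nitrogens are joined by a double bond as drawn. Here is the reaction in front of us: `FC(F)(F)C[C@:7]1([F:6])[N:9]=[N:4]1>>FC(F)(F)C[C:7][F:6].[N:9]#[N:4]`.

The step drawn here, read from left to right, is a loss of dinitrogen from a diazirine to a carbene.

Reading across the arrow, we see two bonds break, C7-N9 and C7-N4. The two nitrogens leave as one molecule, and N9-N4, drawn double on the left, stands as a triple bond on the right. C7 keeps F6 and the methylene carbon, and those two neighbours are what it ends with.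

Two questions are open for us. How high does the saddle point of this step lie? And by how much does that number differ from one level to another? The saddle point and the minima on both sides are optimised at B3LYP-D3(BJ)/def2-SVP, and each other level we take up is a single point on those geometries.

The setting, unless another is named: electronic energy, B3LYP-D3(BJ)/def2-SVP, the gas phase, with a barrier measured from the reactant at its lowest located minimum.

Starting where the geometries come from, the calculation arrives at a barrier that comes to 37.2 kcal/mol above the reactant at its lowest located minimum, in electronic energy at B3LYP-D3(BJ)/def2-SVP in the gas phase. Next on the board we write a barrier that comes to 41.7 kcal/mol above the reactant at its lowest located minimum, in electronic energy at M06-2X/6-31G(d)//B3LYP-D3(BJ)/def2-SVP in the gas phase. Keeping that functional and taking the other basis set, we have a barrier that comes to 39.8 kcal/mol above the reactant at its lowest located minimum, in electronic energy at M06-2X/def2-TZVP//B3LYP-D3(BJ)/def2-SVP in the gas phase. A different functional on that same basis set brings a barrier that comes to 39.3 kcal/mol above the reactant at its lowest located minimum, in electronic energy at ωB97X-D/def2-TZVP//B3LYP-D3(BJ)/def2-SVP in the gas phase.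

Now the far end of the step: how do the two sides of the arrow compare in energy? On the optimised geometries themselves we note a reaction energy that comes to 14.2 kcal/mol between the separate, relaxed molecules of the two sides, in electronic energy at B3LYP-D3(BJ)/def2-SVP in the gas phase. Beside it goes a reaction energy that comes to 16.2 kcal/mol between the separate, relaxed molecules of the two sides, in electronic energy at M06-2X/6-31G(d)//B3LYP-D3(BJ)/def2-SVP in the gas phase. With the other basis set we write a reaction energy that comes to 10.1 kcal/mol between the separate, relaxed molecules of the two sides, in electronic energy at M06-2X/def2-TZVP//B3LYP-D3(BJ)/def2-SVP in the gas phase. The remaining level brings a reaction energy that comes to 10.0 kcal/mol between the separate, relaxed molecules of the two sides, in electronic energy at ωB97X-D/def2-TZVP//B3LYP-D3(BJ)/def2-SVP in the gas phase.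

Now we set each level against the one that supplied the geometries, in the same order, and we stay with the barrier.

Going from B3LYP-D3(BJ)/def2-SVP to M06-2X/6-31G(d)//B3LYP-D3(BJ)/def2-SVP, in electronic energy in the gas phase, raises the barrier, counted from the reactant at its lowest located minimum, by 4.5 kcal/mol. For the second basis set, going from B3LYP-D3(BJ)/def2-SVP to M06-2X/def2-TZVP//B3LYP-D3(BJ)/def2-SVP, in electronic energy in the gas phase, raises the barrier, counted from the reactant at its lowest located minimum, by 2.6 kcal/mol. And for the remaining functional, going from B3LYP-D3(BJ)/def2-SVP to ωB97X-D/def2-TZVP//B3LYP-D3(BJ)/def2-SVP, in electronic energy in the gas phase, raises the barrier, counted from the reactant at its lowest located minimum, by 2.1 kcal/mol.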